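Start with what is drawn. The ketene `O=[C:9]=[CH:7]F` has a central carbon, C9, that carries the carbonyl oxygen, and an end carbon, C7, that carries a fluorine and a hydrogen. The enol ether `CCO[CH:1]=[CH2:3]` has C1, which bears the ethoxy group, and C3, a plain methylene end. In the product `CCO[C@@H:1]1[C:9](=O)[C@@H:7](F)[CH2:3]1` these four carbons make up a four-membered ring with the ketone on C9. To get there, C9-C1 forms and C7-C3 forms. C7-C9 drops to a single bond, and C1-C3 drops to a single bond as well. Note the way round in which the partners join: the carbonyl carbon ends up next to the ethoxy-bearing carbon, and the fluorinated carbon next to the methylene.

What would one make of this from the structures alone? The forecaster reasoned that C9 is the electrophilic site of the ketene and that C7 is a weak acceptor. It thought that the ethoxy group pushes density to C3 and that C1 is the weaker donor end. The forecaster concluded that the strong acceptor meets the weak donor here, so it expected a costly climb compared with a well-paired case. The bond to the ketene's central carbon should still go first, in the forecaster's view, with C7-C3 expected to close behind it. No intermediate was expected between the two events, so the path should run in one stage. The forecaster argued that both new bonds would have to be well developed at the top, so the transition state should be late.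

Now to the computed path. Two conventions come first: what follows is electronic energy at B3LYP-D3(BJ)/def2-SVP in the gas phase wherever nothing else is named, with each barrier counted from the complex of the two partners, and by bond order is meant the Wiberg bond order in the IAO basis, by charge the IAO charge.

Look at the two gaps between the partners at the reactant end of the path: 3% into the stretch of the path in which the bonds change, the electronic energy at B3LYP-D3(BJ)/def2-SVP in the gas phase stands at 5.2 kcal/mol above the complex of the two partners; C7-C3 is 2.82 Å long (bond order 0.03), C9-C1 is 2.46 Å long (0.09).

How high is the top of the climb? The calculation finds a barrier of 14.9 kcal/mol in electronic energy above the complex of the two partners at B3LYP-D3(BJ)/def2-SVP in the gas phase. A single-point energy on the same geometries yields a barrier of 17.8 kcal/mol in electronic energy above the complex of the two partners at ωB97M-V/def2-TZVP//B3LYP-D3(BJ)/def2-SVP in the gas phase. On the height, the blind forecast of 27.0 kcal/mol for the barrier in electronic energy above the complex of the two partners at B3LYP-D3(BJ)/def2-SVP in the gas phase lies 12.1 kcal/mol over the calculated value.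

Which of the two ring bonds moves on along the way, and in what sequence? The blind forecast that C9-C1 would change before C7-C3 along the path holds: along the path C9-C1 changes before C7-C3.

Where on the path does the top sit? As to its place, the forecast that the transition state would be late does not hold: judged by how far the bond changes have come, the transition state is central.

Is there any stop between the two closures? The forecast that the path would run in one stage holds: the path has a single stage.

What is left is the product end, where the ring carbons can be checked against the drawn cyclobutanone: 100% into the stretch of the path in which the bonds change, the electronic energy at B3LYP-D3(BJ)/def2-SVP in the gas phase stands at 14.1 kcal/mol below the complex of the two partners; C7-C3 is 1.69 Å long (bond order 0.88), C9-C1 is 1.55 Å long (0.90).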